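`CO[C:2]1=[CH:1]CCCC1=O.FC(F)(F)[C:7](=[O:8])[O:6][OH:3]`

C2 carries a methoxy group and stands next to the ring ketone, while C1, at the other end of the ring double bond, carries a single hydrogen. The oxidant holds a chain of two oxygens: O3 bears H3, and O6 is joined to C7, which also carries the trifluoromethyl group and the carbonyl oxygen O8. The step as drawn is `CO[C:2]1=[CH:1]CCCC1=O.FC(F)(F)[C:7](=[O:8])[O:6][OH:3]>>CO[C@@:2]12C(=O)CCC[C@@H:1]1[O:3]2.FC(F)(F)[C:7]([OH:8])=[O:6]`. The step drawn here, read from left to right, is an epoxidation of an alkene by a peracid (the Prilezhaev reaction).

Which bonds must change? O3 forms new bonds to C1 and to C2, and the O3-O6 bond breaks. O3-H3 breaks too, and H3-O8 forms. C2-C1 drops to a single bond, O6-C7 rises to a double bond and C7-O8 drops to a single bond. Throughout, the bond orders are of Wiberg's kind, in the IAO basis.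

What should happen, judged from the structures alone? The forecaster reasoned that the trifluoromethyl group would make O3 strongly electrophilic and would weaken the O3-O6 bond. It thought that the ketone would offset the methoxy group, and it expected this aggressive oxidant to keep the barrier low. The oxygen transfer was expected to govern the barrier and the proton shift to complete past the saddle point, which would make two stages through a single transition state. The forecaster reasoned that O3-H3 would have to lengthen before H3-O8 could shorten, so O3-H3 would change earlier. Long carbon-oxygen distances and a moderately stretched O3-O6 bond were expected at the saddle point, which should place it near the middle of the path.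

For the path itself, energies are given in electronic energy at B3LYP-D3(BJ)/def2-SVP in the gas phase and a barrier is counted from the complex of the two partners, unless something else is named. The atom to watch is O3. Once 2% of the stretch of the path in which the bonds change lies behind, the electronic energy at B3LYP-D3(BJ)/def2-SVP in the gas phase has come to 14.5 kcal/mol above the complex of the two partners; C2-O3 measures 2.56 Å (bond order 0.04), C1-O3 measures 2.39 Å (0.07), H3-O8 measures 1.86 Å (0.07), O3-H3 measures 0.99 Å (0.77), O3-O6 measures 1.52 Å (0.86).

Where does the transition state lie? The transition state comes at 18% of the stretch of the path in which the bonds change. The blind forecast that the transition state would be central does not hold: early or late is judged here by the bond orders: on average the several forming and breaking bonds have come 17% of their way at the transition state (early under 40%, late over 60%), which makes it early; the place on the way, in per cent of the stretch, is a second measure.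

How high is the transition state? The calculation gives a barrier that comes to 24.8 kcal/mol above the complex of the two partners, in electronic energy at ωB97M-V/def2-TZVP//B3LYP-D3(BJ)/def2-SVP in the gas phase. The path itself has a barrier that comes to 17.5 kcal/mol above the complex of the two partners, in electronic energy at B3LYP-D3(BJ)/def2-SVP in the gas phase. The blind forecast of 14.0 kcal/mol for the barrier in electronic energy above the complex of the two partners at B3LYP-D3(BJ)/def2-SVP in the gas phase came out 3.5 kcal/mol too low.

Do the bonds change together or one after the other? Along the path O3-O6 changes before O3-H3. At O3, O3-O6 reaches half of its change at 25% of the stretch of the path in which the bonds change, and C1-O3 reaches half of its change at 32% of that stretch. On the side of C2, C2-O3 reaches half of its change at 75% of that stretch. Around H3, O3-H3 reaches half of its change at 86% of that stretch, and H3-O8 reaches half of its change at 85% of that stretch. For the sequence at the proton, the blind forecast that O3-H3 would change before H3-O8 along the path does not hold: along the path H3-O8 and O3-H3 change together. The forecast that the path would run in two stages holds: the path runs in two stages through a single transition state, with no minimum between them.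

Now look at C2-O3 and H3-O8 once more. Once 99% of the stretch of the path in which the bonds change lies behind, the electronic energy at B3LYP-D3(BJ)/def2-SVP in the gas phase has come to 33.6 kcal/mol below the complex of the two partners; C2-O3 measures 1.68 Å (bond order 0.67), C1-O3 measures 1.41 Å (0.93), H3-O8 measures 1.01 Å (0.69), O3-H3 measures 1.61 Å (0.16), O3-O6 measures 2.51 Å (0.01).

The point at 99% of that stretch is not the path's end: its energy stands 18.3 kcal/mol above the minimum at the product end of the path. The step has a reaction energy that comes to -51.9 kcal/mol between the minima at the two ends of the path, in electronic energy at B3LYP-D3(BJ)/def2-SVP in the gas phase.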